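`C[C:2]#[N+:1][O-:8].COC[C:3]#[CH:7]`

The question: in the addition of a nitrile oxide to four terminal alkynes, which quantity changes along with the barrier as the group on C3 varies?

In the methoxymethyl member, drawn as `C[C:2]#[N+:1][O-:8].COC[C:3]#[CH:7]>>COC[c:3]1[c:2](C)[n:1][o:8][cH:7]1`, the nitrile oxide `C[C:2]#[N+:1][O-:8]` carries a methyl group on C2. C2 is triple-bonded to N1, N1 bears the positive formal charge, and O8 on N1 bears the negative one. All four members share this nitrile oxide. The alkyne has a hydrogen on C7 and the varied group on C3, as in `COC[C:3]#[CH:7]`, where a methylene carbon stands on C3 and the ether oxygen is one carbon away from C3. In the ethoxy member `CCO[C:3]#[CH:7]` an oxygen stands directly on C3, and the ethyl part lies beyond that oxygen. In the dimethoxyboryl member `COB(OC)[C:3]#[CH:7]` a boron stands on C3, and that boron holds two methoxy groups. In the cyclopropyl member `C1CC1[C:3]#[CH:7]` a ring carbon stands on C3. That group is a ring of three carbons.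

Read by the atom joined to C3, the members fall into three kinds: carbon in the methoxymethyl and cyclopropyl members, oxygen in the ethoxy member, boron in the dimethoxyboryl member. Every variation sits on C3 itself, directly next to one reacting atom and two bonds from C7. Nothing varies at C2, N1, O8 or C7.

The reaction is drawn alike in each case. Two bonds form, C2-C3 and O8-C7, and the reacting atoms C2, N1, O8, C7 and C3 form a ring of five atoms at the transition state. The product `COC[c:3]1[cH:7][o:8][n:1][c:2]1C` contains that ring, with the varied group on C3 beside the methyl-bearing C2 and the hydrogen on C7 beside O8. The products `CCOc1conc1C`, `COB(OC)c1conc1C` and `Cc1nocc1C1CC1` are drawn with the same arrangement.

The forecaster reasoned that the group on C3 would act by polarising the triple bond and shifting its frontier orbitals. The forecaster reasoned that the dimethoxyboryl group would pull electron density out of the triple bond through its empty orbital. It reasoned that this should lower the acceptor orbital of the alkyne and, mistakenly, that it should concentrate that orbital's lobe on C3; a pi acceptor on C3 in fact puts the larger lobe on C7. On that premise, the forecaster expected that the carbon end of the dipole would find a good partner at C3 and that this member would have the lowest barrier. The methoxymethyl group would act as a saturated arm with a weak inductive pull, and it should leave the alkyne nearly unperturbed. That member should come second. The forecaster judged that the cyclopropyl group would donate weakly into the triple bond through its ring, and that this member would stand third. The ethoxy group should act as a strong pi donor directly on C3, and it should put the largest lobe of the donor orbital on C7. The forecaster argued that the electrophilic C2 would prefer C7, and that joining C2 to C3 would be an electronic mismatch. It expected that this mismatch and a stabilised starting alkyne would give the ethoxy member the highest barrier.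

Unless something else is named, an energy here is an electronic energy at ωB97M-V/def2-TZVP on geometries from B3LYP-D3(BJ)/def2-SVP in the gas phase and a barrier is counted from the separated molecules.

Now the four barriers. The blind forecast that the barriers would rise in the order the dimethoxyboryl member, the methoxymethyl member, the cyclopropyl member and the ethoxy member holds as far as the calculation tells them apart: in rising order of the barrier in electronic energy above the separated molecules at ωB97M-V/def2-TZVP//B3LYP-D3(BJ)/def2-SVP in the gas phase: the dimethoxyboryl member, 11.9 kcal/mol; the methoxymethyl member, 14.0 kcal/mol; the ethoxy member, 15.9 kcal/mol, and the cyclopropyl member, 16.8 kcal/mol, about the same. In the calculation the members spread over a range of 4.9 kcal/mol between the lowest and the highest value of the barrier in electronic energy above the separated molecules at ωB97M-V/def2-TZVP//B3LYP-D3(BJ)/def2-SVP in the gas phase in the series.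

Next come the reaction energies of the four members. In rising order of the reaction energy in electronic energy between the separate, relaxed molecules of the two sides at ωB97M-V/def2-TZVP//B3LYP-D3(BJ)/def2-SVP in the gas phase: the ethoxy member, -87.0 kcal/mol; the methoxymethyl member, -84.4 kcal/mol; the cyclopropyl member, -82.0 kcal/mol; the dimethoxyboryl member, -80.8 kcal/mol. Does the reaction energy go along with the barrier here?

Among the four members, in four of the five pairs that differ in both, the lower barrier in electronic energy above the separated molecules at ωB97M-V/def2-TZVP//B3LYP-D3(BJ)/def2-SVP in the gas phase goes with the higher reaction energy between the separate, relaxed molecules of the two sides, in the other one with the lower.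

The next question concerns the two new bonds at the transition state. How far have they come? Bond orders are Wiberg bond orders in the IAO basis, at B3LYP-D3(BJ)/def2-SVP. The transition state is early in all four members. C2-C3 and O8-C7 are about equally far along at the transition state of the methoxymethyl member. C2-C3 has made 22% of its change in bond order at the transition state of the ethoxy member, and O8-C7 has made 18% of its change in bond order. At the transition state of the ethoxy member, C2-C3 and O8-C7 are about equally far along. C2-C3 has made 21% of its change in bond order at the transition state of the dimethoxyboryl member, and O8-C7 has made 21% of its change in bond order. O8-C7 and C2-C3 are about equally far along at the transition state of the dimethoxyboryl member. To complete the set, at the transition state of the cyclopropyl member, C2-C3 and O8-C7 are about equally far along.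

Distances at the same point come next. The optimised structures have C2-C3 measuring 2.24 Å at the transition state of the methoxymethyl member and C2-C3 measuring 2.20 Å at the transition state of the ethoxy member. The remaining pair has C2-C3 measuring 2.26 Å at the transition state of the dimethoxyboryl member and C2-C3 measuring 2.23 Å at the transition state of the cyclopropyl member. The distance of the other forming bond comes next. In rising order of the length of O8-C7 at the transition state: the dimethoxyboryl member, 2.19 Å; the methoxymethyl member, 2.27 Å, and the cyclopropyl member, 2.30 Å, about the same; the ethoxy member, 2.36 Å. Does the O8-C7 distance at the transition state go along with the barrier?

Among the four members, in every pair that differs in both, the lower barrier in electronic energy above the separated molecules at ωB97M-V/def2-TZVP//B3LYP-D3(BJ)/def2-SVP in the gas phase goes with the shorter O8-C7 distance at the transition state; in one further pair the barrier differs though that distance does not.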